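Bonds to make in `c1csc([C:5]#[N+:4][O-:2])c1.C/[CH:3]=[CH:7]\C=O>>C[C@H:3]1[O:2][N:4]=[C:5](c2cccs2)[C@H:7]1C=O`: C5-C7 and O2-C3, and no atom pair comes apart.

As drawn, from left to right, this step is a 1,3-dipolar cycloaddition of a nitrile oxide to an alkene.

Reading the left side: the chain C5, N4, O2 has a formal plus charge on N4 and a formal minus charge on O2, and C5 bears the thiophene ring. In the partner, C3 carries the methyl group and C7 the carbonyl group. C7-C3 drops to a single bond. C5-N4 is drawn triple on the left and double on the right. The two ends of the chain bond to the two alkene carbons, so a ring of five atoms closes in the product: O2, N4, C5, C7, C3, with both formal charges gone.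

At the saddle point the reacting atoms form a ring of five atoms, and the carbonyl group on C7 is s-trans: its oxygen lies on the side of its bond to C7 away from the double bond C7-C3. That saddle point and the minima on both sides were optimised at B3LYP-D3(BJ)/def2-SVP. The entries for ωB97M-V/def2-TZVP and ωB97X-D/def2-TZVP are single points on those geometries.

Still open for this one saddle point: which way does the barrier shift on leaving the geometry's own level for each single point, and by how much? How high does it stand at each level?

For these notes, unless the sentence names something else, read every energy as electronic energy at B3LYP-D3(BJ)/def2-SVP in the gas phase and every barrier as measured from the separated molecules.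

Shifts come first. In electronic energy in the gas phase, the change from B3LYP-D3(BJ)/def2-SVP to ωB97M-V/def2-TZVP//B3LYP-D3(BJ)/def2-SVP raises the barrier, counted from the separated molecules, by 3.1 kcal/mol. For the other single point, in electronic energy in the gas phase, the change from B3LYP-D3(BJ)/def2-SVP to ωB97X-D/def2-TZVP//B3LYP-D3(BJ)/def2-SVP raises the barrier, counted from the separated molecules, by 5.8 kcal/mol.

Now the barriers themselves, in the same order of levels, with the geometry's own level in front: the barrier in electronic energy above the separated molecules in the gas phase, always with the saddle point and the minima on both sides as optimised at B3LYP-D3(BJ)/def2-SVP, comes to 6.5 kcal/mol at B3LYP-D3(BJ)/def2-SVP, 9.6 kcal/mol at ωB97M-V/def2-TZVP and 12.3 kcal/mol at ωB97X-D/def2-TZVP.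

The product end of the path gets its own note. Going from the two reactants to the closed ring, the calculation has a reaction energy that comes to -39.8 kcal/mol in electronic energy between the separate, relaxed molecules of the two sides at B3LYP-D3(BJ)/def2-SVP in the gas phase. Next in the same order comes a reaction energy that comes to -49.4 kcal/mol in electronic energy between the separate, relaxed molecules of the two sides at ωB97M-V/def2-TZVP//B3LYP-D3(BJ)/def2-SVP in the gas phase. The remaining entry is a reaction energy that comes to -44.2 kcal/mol in electronic energy between the separate, relaxed molecules of the two sides at ωB97X-D/def2-TZVP//B3LYP-D3(BJ)/def2-SVP in the gas phase.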